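In `CS[C:8](=[S:2])[O:3][c:1]1ccc(C#N)cc1>>CS[C:8]([S:2][c:1]1ccc(C#N)cc1)=[O:3]`, the bond to be made is C1-S2 and the bond to be broken is C1-O3. The step drawn here, read from left to right, is a 1,3 shift of an aryl group from oxygen to sulfur in O-aryl thiono compounds. The reactant `CS[C:8](=[S:2])[O:3][c:1]1ccc(C#N)cc1` is a neutral molecule with no formal charge on any atom, built around C8, a carbon with three neighbours: S2 by a double bond, O3 by a single bond, and the sulfur of a methylthio group by a single bond. S2 has no neighbour but C8, and O3 links C8 to C1. C1 is a carbon of a benzene ring, and the ring carbon para to C1 carries a cyano group, while the other four ring carbons bear hydrogen. S2 and O3 are both bonded to C8, one atom apart. In the same step, O3-C8 rises to a double bond and C8-S2 drops to a single bond. The product `CS[C:8](=[O:3])[S:2][c:1]1ccc(C#N)cc1` has C1-S2 as its new bond: S2 now bears the ring and C8, and O3 is a carbonyl oxygen bonded to C8 alone. On geometries from B3LYP-D3(BJ)/def2-SVP throughout: electronic energies in the gas phase, with barriers from the reactant at its lowest located minimum. This step's barrier reads 38.1 kcal/mol at B3LYP-D3(BJ)/def2-SVP and 35.7 kcal/mol at B3LYP-D3(BJ)/def2-TZVP, a move by -2.4 kcal/mol. The class's own record, 253 steps computed alike: a median move of -2.3 kcal/mol, eight of ten from -2.5 kcal/mol to -1.9 kcal/mol: this step lies inside that span. Take what B3LYP-D3(BJ)/def2-SVP gives for the barrier of a next step computed alike, add the class's median, and the result estimates the B3LYP-D3(BJ)/def2-TZVP barrier within an allowance of 0.4 kcal/mol: in eight of ten cases or more a counted step stayed within the allowance. This step's own barriers, 38.1 kcal/mol at B3LYP-D3(BJ)/def2-SVP and 35.7 kcal/mol at B3LYP-D3(BJ)/def2-TZVP, differ by 2.4 kcal/mol; with the median added the sum reads 35.8 kcal/mol and misses by 0.1 kcal/mol: within the allowance. The 253 steps counted include this step.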